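How high is the barrier for this step? I turn to the drawing: `[RhH:1]<-1(<-[C-]#[O+])(<-[CH2:4]=[CH:3]1C[C@@H](c1oc2c(cccc2)c1)Nc1cccc2c1cccc2)(<-[P](C(C)C)(C(C)C)C(C)C)<-[C-]#[O+]>>[Rh:1](<-[C-]#[O+])(<-[C-]#[O+])([C@@H:3]([CH3:4])C[C@@H](c1oc2c(cccc2)c1)Nc1c2ccccc2ccc1)<-[P](C(C)C)(C(C)C)C(C)C` The step is an insertion of an alkene into a rhodium-hydrogen bond that gives the branched alkyl. By the drawing, C4-H1 forms, and Rh1-H1 and Rh1-C4 break. The neural network potential OrbMol v2 yielded both geometries and energies. Arrows mark ligand atoms that lend electrons to the metal, and neighbouring carbons with arrows are held side-on as one unit. The ligands of Rh1 at the start include triisopropylphosphine and two carbon monoxide ligands. I also read H1 on Rh1, with C3 and C4 held side-on. The chain on C3 runs through a methylene group to a carbon bearing a benzofuran ring and a naphthylamine nitrogen. At the start the alkene lies across the line from Rh1 to H1, so its turn is part of the climb.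

The forecaster had a note on the starting form, the drawing and the kind of step, and no number. It took the start for a crowded rhodium hydride with a full shell, and it judged that bringing the alkene into line with the hydride would cost the metal part of its electron gift to the alkene and make up much of the climb. It then placed the metal on the substituted carbon, the less favoured end, with the phosphine pressing on the branched carbon and its side chain, and it looked for a moderately higher barrier than on the linear route. The hydrogen shift itself seemed easy, as the spherical orbital of hydrogen bonds in many directions, and it pictured a tight, early saddle point with the metal-hydrogen bond only a little stretched and the new carbon-hydrogen bond still long. For the product, an unsaturated secondary alkyl, it weighed the new bonds and the relieved crowding against the lost alkene hold and metal-hydride bond, and it settled on a step just downhill.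

Now the calculation. OrbMol v2 aims to copy ωB97M-V/def2-TZVPD; a small network trained at that level on similar steps corrected the electronic energies. Electronic energies include no zero-point energy, and a hydrogen moves in this step. Numbers mean gas-phase electronic energy, measured from the starting form. I get a barrier of 20.8 kcal/mol. The barrier is that of one initial conformer. Forms with the ligands rearranged were not computed. The forecast of 13.0 kcal/mol for the barrier was 7.8 kcal/mol too low. The second minimum sits 8.7 kcal/mol below the first. I also note a return barrier of 29.5 kcal/mol. On the end minus the start the forecaster offered -2.0 kcal/mol, which is 6.7 kcal/mol too high.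

I turn to the geometry. At the saddle point C4-H1 is 1.52 Å, in the second minimum 1.09 Å. The guess for C4-H1 in the transition state, 1.70 Å, proved 0.18 Å too long. Rh1-H1 moves from 1.56 Å in the first minimum to 1.62 Å at the saddle. For Rh1-H1 at the saddle the guess stood at 1.64 Å, 0.02 Å too long. Rh1-C4 reads 2.30 Å at the saddle. Rh1-C3 is 2.23 Å at the transition state. C3-C4 is 1.39 Å in the first minimum, 1.41 Å in the transition structure and 1.53 Å in the second minimum. At the transition state the angle C3-Rh1-H1 comes to 77°. The angle Rh1-H1-C4 is 94° at the saddle point.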